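Exam question: follow the step `C[CH2:8][OH:9].FC(F)[C:7](C(F)(F)F)=[O:4]>>C[CH:8]=[O:9].FC(F)[C@@H:7](C(F)(F)F)[OH:4]` along its path and state how high its barrier stands.

The answer starts from the two structures. On the left stand `C[CH2:8][OH:9]` and `[O:4]=[C:7](C(F)F)C(F)(F)F`. In the alcohol, C8 carries a methyl group, the oxygen O9, a hydrogen that stays in place and the hydrogen H8, and O9 carries the hydrogen H9. In the other molecule, the carbon C7 is double-bonded to the oxygen O4 and carries a trifluoromethyl group and a difluoromethyl group. The step drawn here, read from left to right, is an uncatalysed transfer of two hydrogens from an alcohol to a carbonyl group.

Comparing the two sides of the drawing gives the bonds that change. H8-C8 and O9-H9 break. H8-C7 and H9-O4 form. C8-O9 rises to a double bond, and C7-O4 drops to a single bond. On the right, C8 is the carbon of a carbonyl group in `C[CH:8]=[O:9]`, and C7 in `[OH:4][C@@H:7](C(F)F)C(F)(F)F` carries H8, O4 and the two fluorinated groups, while O4 carries the former H9. So each hydrogen changes partner: H8 passes from C8 to C7, and H9 passes from O9 to O4. Two things stay open from the drawing alone: where the transition state lies on the path, and how the breaking bonds are timed against each other.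

Two conventions apply to the numbers that come. Throughout, unless something else is named, barriers are counted from the complex of the two partners and given in electronic energy, in the gas phase, at B3LYP-D3(BJ)/def2-SVP. For the bonds, bond orders are Wiberg bond orders in the IAO basis and charges are IAO charges.

The path is followed from the reactant end. The path runs in one stage. Along it the atoms to watch are H8 and H9, each with an old partner and a new one. 2% into the stretch of the path in which the bonds change, the electronic energy at B3LYP-D3(BJ)/def2-SVP in the gas phase stands at 5.1 kcal/mol above the complex of the two partners; H8-C7 is 1.94 Å long (bond order 0.06), H9-O4 is 1.83 Å long (0.06), H8-C8 is 1.12 Å long (0.87), O9-H9 is 0.97 Å long (0.81).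

Where does the transition state lie? The transition state comes at 58% of the stretch of the path in which the bonds change. For this saddle point the calculation finds a barrier that comes to 17.0 kcal/mol in electronic energy above the complex of the two partners at B3LYP-D3(BJ)/def2-SVP in the gas phase. Beside it stands a barrier that comes to 23.1 kcal/mol in electronic energy above the complex of the two partners at ωB97M-V/def2-TZVP//B3LYP-D3(BJ)/def2-SVP in the gas phase.

How far along is the transition state, measured by the bonds that form and break? The four forming and breaking bonds have made 46% of their change in bond order at the transition state, on average: by that measure (under 40% early, over 60% late) it is central; where it lies on the way, in per cent of the stretch, is another measure. How do the two bonds at H8 stand against each other at that point? At the transition state, H8-C8 and H8-C7 are about equally far along. And the two bonds at H9? At the transition state, O9-H9 and H9-O4 are about equally far along. Do the two bonds that break, H8-C8 and O9-H9, change together along the path or one after the other? Along the path H8-C8 and O9-H9 change together.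

Back, then, to H8 and H9 and their new partners C7 and O4. 95% into the stretch of the path in which the bonds change, the electronic energy at B3LYP-D3(BJ)/def2-SVP in the gas phase stands at 1.5 kcal/mol below the complex of the two partners; H8-C7 is 1.10 Å long (bond order 0.84), H9-O4 is 0.99 Å long (0.73), H8-C8 is 1.75 Å long (0.07), O9-H9 is 1.57 Å long (0.13). The point at 95% of that stretch is not the path's end: its energy stands 17.2 kcal/mol above the minimum at the product end of the path. The step has a reaction energy that comes to -18.7 kcal/mol in electronic energy between the minima at the two ends of the path at B3LYP-D3(BJ)/def2-SVP in the gas phase.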